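The question: for the step `n1nn[nH]c1-c1cc(Cl)ccc1NC(c1ccc(cc1)-[c:8]1[n:7][n:3][c:2]([n:4][n:6]1)C)=O.[CH:11]1CC[CH:5]=1>>[N:6]1[C@@:8]2([C@@H:11]3[C@@H:5](CC3)[C@@:2]([N:3]=[N:7]2)([N:4]=1)C)c1ccc(C(=O)Nc2ccc(cc2-c2[nH]nnn2)Cl)cc1`, which bonds change, what does the transition state look like, and how large is the barrier?

Two bonds have to form: C8-C11 and C2-C5. No bond has to break outright. In the cyclobutene, C11-C5 becomes single. In the tetrazine ring of the substrate, C2-N4, C2-N3, N6-C8 and C8-N7 drop to single bonds, while N4-N6 and N7-N3 rise to double bonds. As drawn, the step is a cycloaddition of an alkene to a tetrazine, as far as the bicycle that still holds nitrogen.

Now the groups on the reacting atoms. C2 carries a methyl group. C8 carries a benzene ring, and the para position of that ring holds an amide carbonyl. The amide nitrogen in turn sits on a second benzene ring, which bears a chlorine atom and a tetrazole ring. C5 and C11 each carry one hydrogen. The cyclobutene is a four-membered ring, and the tetrazine ring has six atoms. In the product, C2 and C8 are the bridgeheads of the bicycle, each with four single bonds. OrbMol v2 (a neural network potential) yielded both energies and geometries. The potential was fitted to ωB97M-V with def2-TZVPD. A small network trained on related steps at the potential's target DFT level corrected both geometries and energies.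

C2 and C8 carry different groups, so are the two new bonds equally long at the transition state? There, C8-C11 at the saddle point, 2.17 Å, is longer than C2-C5, 2.11 Å.

How far has each bond changed? Here, GFN2-xTB provided charges and Wiberg bond orders. The new bonds show a bond order of 0.28 for C8-C11 in the transition structure and a bond order of 0.32 for C2-C5.

What is the state of the cyclobutene's double bond in that structure? The calculation finds a bond order of 1.51 for C11-C5.

And the tetrazine ring? Around C8 it has a bond order of 1.22 for N6-C8 and a bond order of 1.24 for C8-N7. Around C2 it has a bond order of 1.22 for C2-N4 and a bond order of 1.23 for C2-N3. The two nitrogen-nitrogen bonds show a bond order of 1.55 for N4-N6 and a bond order of 1.54 for N7-N3.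

Which partner gives electrons? The cyclobutene has given up electron density at the transition state, and the substrate has taken up electron density at the saddle point.

How high does the barrier lie, and where does the step finish? The measure is gas-phase electronic energy, from the two partners' complex. The step has an activation barrier of 15.4 kcal/mol. For the step as a whole, the calculation yields a reaction energy that comes to -23.4 kcal/mol between the minima at either end. The start is one located arrangement of the partners, in one conformer, which need not be the lowest.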